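I start at the reactant end of the path, with a substituted cyclopentadiene: `CO[C:6](=O)[C@@:4]1(C)[CH:1]=[CH:7][C:2](C=O)=[CH:3]1`. The ring has five carbons. Going round it from C4, the atoms are C1, C7, C2 and C3. C4 is the quaternary ring carbon: it holds a methyl group and a methyl ester, and C6 is the carbonyl carbon of that ester. C2 carries an aldehyde group, and C1, C7 and C3 each carry one hydrogen. The double bonds of the ring stand between C1 and C7 and between C2 and C3.

The step to read is this one: `CO[C:6](=O)[C@@:4]1(C)[CH:1]=[CH:7][C:2](C=O)=[CH:3]1>>CO[C:6](=O)[C@@H:1]1[C:4](C)=[CH:3][C:2](C=O)=[CH:7]1`. The step drawn here, read from left to right, is a [1,5]-sigmatropic shift of an acyl group around a cyclopentadiene ring.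

Compare the two sides atom by atom. The methyl group stays on C4 and the aldehyde group stays on C2. The ester group has moved from C4 to C1, the ring neighbour of C4, and C1 keeps its hydrogen. As drawn, C6-C4 breaks and C6-C1 forms. The ring double bonds change places as well: C4-C3 rises to a double bond, C7-C2 rises to a double bond, C1-C7 drops to a single bond, and C2-C3 drops to a single bond. The stereocentre stands at C4 on the left of the arrow and at C1 on the right.

What I want from the calculation is a height for this move and a place on the path for its transition state. A word on the numbers: unless something else is named, an energy here is an electronic energy at B3LYP-D3(BJ)/def2-SVP in the gas phase and a barrier is counted from the minimum at the reactant end of the path. For the bonds, charges are IAO charges and bond orders are Wiberg bond orders in the IAO basis.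

The atom to watch is C6, the ester carbon that changes partners between C4 and C1. 1% of the way along the stretch of the path in which the bonds change, the electronic energy at B3LYP-D3(BJ)/def2-SVP in the gas phase lies 8.4 kcal/mol above the minimum at the reactant end of the path; C6-C1 measures 2.22 Å (bond order 0.07), C6-C4 measures 1.57 Å (0.86).

Where does the transition state lie? The transition state lies at 48% of the stretch of the path in which the bonds change.

How high is the barrier? The climb comes to a barrier of 28.7 kcal/mol in electronic energy above the minimum at the reactant end of the path at B3LYP-D3(BJ)/def2-SVP in the gas phase. Beside it stands a barrier of 31.2 kcal/mol in electronic energy above the minimum at the reactant end of the path at ωB97M-V/def2-TZVP//B3LYP-D3(BJ)/def2-SVP in the gas phase.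

How far along in bond order is the transition state? At the transition state the two forming and breaking bonds stand, on average, at 50% of their change in bond order; under 40% counts as early and over 60% as late, so it is central; the per cent of the stretch measures something else, the place on the way. The path runs in one stage.

Past the transition state, C6 is again the atom to watch, with C1 as its new partner. 99% of the way along the stretch of the path in which the bonds change, the electronic energy at B3LYP-D3(BJ)/def2-SVP in the gas phase lies 6.9 kcal/mol above the minimum at the reactant end of the path; C6-C1 measures 1.55 Å (bond order 0.89), C6-C4 measures 2.26 Å (0.06). From the point at 99% of that stretch the energy has 8.5 kcal/mol yet to fall to the minimum at the product end of the path. The calculation gives a reaction energy of -1.6 kcal/mol in electronic energy between the minima at the two ends of the path at B3LYP-D3(BJ)/def2-SVP in the gas phase.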